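`C[C:10](=[O:3])[C:4](C1CCC1)=[C:2]=[O:7].[CH:5]#[CH:1]>>C[c:10]1[o:3][cH:5][cH:1][c:2](=[O:7])[c:4]1C1CCC1`

`CCC[C:4](=[C:2]=[O:7])[C:10](C)=[O:3].[CH:5]#[CH:1]>>CCC[c:4]1[c:2](=[O:7])[cH:1][cH:5][o:3][c:10]1C`

The two reactions drawn here belong to one class: read from left to right, each is a [4+2] cycloaddition of an alpha-oxoketene with an alkyne to a 4H-pyran-4-one.

One thing differs between the two structures: the group on C4 is a four-membered carbon ring in the cyclobutyl member and an unbranched chain of three carbons in the propyl member. The rest of the drawing is common to both. In each member, the larger starting molecule is a ketene: C4 is double-bonded to C2, and C2 is double-bonded to O7. C4 also carries an acetyl group, with C10 as its carbonyl carbon and O3 as its carbonyl oxygen. The partner is acetylene, with C5 and C1 joined by a triple bond. Two bonds form, O3-C5 and C2-C1. No bond breaks outright. C10-C4 rises to a double bond, O3-C10 drops to a single bond, C4-C2 drops to a single bond, and C5-C1 goes from triple to double. C4 stands at neither end of a new bond. It sits directly beside C2, one end of the new C2-C1 bond, and two bonds from O3. Each product is a pyranone, with a six-membered ring of five carbons and one oxygen. Around that ring the atoms run O3, C5, C1, C2, C4, C10. The varied group stays on C4, and the methyl group stays on C10.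

The level and the medium stay the same throughout: B3LYP-D3(BJ)/def2-SVP, in the gas phase; both kinds of energy rest on the geometries computed at B3LYP-D3(BJ)/def2-SVP, and the harmonic frequencies are computed there too; gaps of 1.0 kcal/mol or less are left uncalled; either member's barrier starts from the separated molecules; for the free energies every molecule counts as an ideal gas at 1 atm and 298.15 K; the free energy, unlike the electronic energy, counts that two separate molecules give up free motion to reach one saddle point.

In electronic energy, the cyclobutyl member has a barrier of 18.3 kcal/mol and the propyl member one of 18.2 kcal/mol, a gap of 0.1 kcal/mol: too close to call.

In free energy the calculation gives 29.6 kcal/mol for the cyclobutyl member and 30.9 kcal/mol for the propyl member; between the two lies a gap of 1.3 kcal/mol, the cyclobutyl member being the lower.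

Between electronic energy and free energy the two barriers move by +11.3 kcal/mol (the cyclobutyl member) and +12.7 kcal/mol (the propyl member); taken as the propyl member's barrier less the cyclobutyl member's, the gap is -0.1 kcal/mol in electronic energy and +1.3 kcal/mol in free energy, a move of 1.4 kcal/mol.

For the 299 pairs counted in this class, which 216 reactions make up, 12.7 kcal/mol is the median size of a barrier's move and 0.5 kcal/mol that of a gap's; eight of ten gaps move by 0.8 kcal/mol or less; the order that is called in electronic energy, in 196 pairs, stands in free energy in 170, is turned round in none and is too close to call in 26; this pair is among those counted.

For a further pair of this class, the gap in free energy is estimated as the gap in electronic energy, plus or minus 0.8 kcal/mol in eight cases of ten; a barrier by itself moves by 12.7 kcal/mol in the median, at least twice as far as a gap (0.5 kcal/mol); what is counted is how the change of the kind of energy carries through a pair, not the error of the harmonic treatment.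

For this pair the gap's move is 1.4 kcal/mol: beyond the 0.8 kcal/mol of eight in ten; in electronic energy the two are too close to call; in free energy the cyclobutyl member has the lower barrier.

How often such an estimate holds was counted on some computed cases of the class; for further cases it may hold less often.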